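In `C/[CH:7]=[N:3]/[C:1](C)=[C:4](\C)N>>C[CH:7]1[N:3]=[C:1](C)[C:4]1(C)N`, the open-chain azadiene has a methyl group and one hydrogen on C7, a methyl group on C1, and both a methyl group and an amino group on C4. In this step, as in every member of its class, a carbon-carbon bond forms, a carbon-nitrogen single bond becomes a double bond, a carbon-carbon double bond becomes a single bond and a carbon-nitrogen double bond becomes a single bond; the members are steps that start from one molecule, all from a public data set and recomputed here. Of a structure only the changing bonds, and which of them have an atom in common, decide on membership; 10 non-hydrogen atoms is the largest member's size. The reactant is a single chain of four heavy atoms in the order C7, N3, C1, C4, with a carbon-nitrogen double bond at one end and a carbon-carbon double bond at the other. N3 joins the two double bonds and carries no substituent of its own. C4-C7 forms between the two ends of the chain. C7-N3 drops to a single bond and C1-C4 drops to a single bond, and C1-N3 rises to a double bond. The product is a four-membered ring with one double bond, between C1 and N3. C4 now bears its methyl group, its amino group, C1 and C7, all through single bonds, and C7 bears its methyl group, its hydrogen, N3 and C4. On geometries from B3LYP-D3(BJ)/def2-SVP throughout: electronic energies in the gas phase, with barriers from the minimum at the reactant end of the path. At B3LYP/def2-SVP this step's barrier is 34.1 kcal/mol, at B3LYP-D3(BJ)/def2-SVP 33.5 kcal/mol: a move by -0.6 kcal/mol. The 289 steps of its class computed alike show -0.3 kcal/mol in the median for that change, eight of ten between -0.8 kcal/mol and +0.1 kcal/mol: this step lies inside that span. A small median move, -0.3 kcal/mol: the allowance is what to mind; the barrier at B3LYP-D3(BJ)/def2-SVP of a next step computed alike is estimated by its barrier at B3LYP/def2-SVP with the class's median added, give or take 0.5 kcal/mol: of the steps counted, eight of ten or more bear that out. With nothing added this step's barriers at B3LYP/def2-SVP and at B3LYP-D3(BJ)/def2-SVP lie 0.6 kcal/mol apart; adding the median gives 33.8 kcal/mol and leaves 0.3 kcal/mol: within the allowance. This step is one of the 289 steps counted.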